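Bonds to make and break in `Cl[C:2]([CH:7]=[C:1]=[O:3])=[O:5].C[Si](C)(C)[C:10]#[CH:4]>>C[Si](C)(C)[c:10]1[c:1](=[O:3])[cH:7][c:2](Cl)[o:5][cH:4]1`: O5-C4 and C1-C10 form, and the remaining changes are changes of bond order inside the two reactants. The step drawn here, read from left to right, is a [4+2] cycloaddition of an alpha-oxoketene with an alkyne to a 4H-pyran-4-one.

Every atom of both reactants ends up in the one product, with the chlorine still on C2. Nothing is cut outright, so my notes need just two lists: new bonds and bonds that change order.

Start with the structures. The oxoketene `[O:3]=[C:1]=[CH:7][C:2](=[O:5])Cl` is a short chain. C2 is the acid chloride carbon: it carries the chlorine, is double-bonded to O5 and is single-bonded to C7. C7 carries one hydrogen and is double-bonded to C1. C1 is the ketene carbon, and it is double-bonded to O3. Reading along the chain gives O5, C2, C7, C1, a four-atom unit with O5 at one end and C1 at the other. Those two end atoms are the ones that take the new bonds.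

The alkyne `[CH:4]#[C:10][Si](C)(C)C` supplies the two-atom unit: C10 and C4, joined by a triple bond. C10 carries the trimethylsilyl group and C4 carries one hydrogen.

Now the pairing as drawn. O5 goes to C4, the alkyne carbon with the hydrogen. C1 goes to C10, the alkyne carbon with the trimethylsilyl group. With both links closed, the product has a ring of six atoms: C10, C1, C7, C2, O5, C4, and O5 is the one ring oxygen.

Then the second list. C2-C7 rises to a double bond. O5-C2 drops to a single bond. C7-C1 drops to a single bond. C4-C10 drops to a double bond. O3 stays on C1 as a carbonyl oxygen, drawn double on both sides.

Last, a walk around the product `C[Si](C)(C)[c:10]1[cH:4][o:5][c:2](Cl)[cH:7][c:1]1=[O:3]`. C1 is the ring carbonyl carbon, with C7 on one side and C10 on the other. C10 bears the trimethylsilyl group, right beside the carbonyl. C7 bears a hydrogen. C2 bears the chlorine and is bonded to O5. On the far side of O5 stands C4, which bears the other ring hydrogen.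

A bond's progress is the share made of its change in Wiberg bond order from end to end of the path; the energies, electronic, in the gas phase, at B3LYP-D3(BJ)/def2-SVP, count from the complex of the two partners. 17.6 kcal/mol up to the saddle point, -43.1 kcal/mol from end to end of the path. The saddle point in numbers: O5-C4 2.31 Å (bond order 0.12) and C1-C10 1.98 Å (bond order 0.41). At the saddle point the two forming bonds have come 25% of their way on the mean; its class, 286 steps computed alike, has a median of 24%, with eight of ten from 15% to 27%: this step lies inside that span. Cut in two at their median reaction energy, -58.4 kcal/mol, these steps part so: the more downhill half has its saddle points at a median of 23%, the other half at 25%: in this class the bonds have come less far at the saddle points of the more downhill steps; this step is of the less downhill half. Three classes computed alike, in the order of their median reaction energies, each with that median and with the median of how far the bonds have come at its saddle points: this step's own class, 286 steps: -58.4 kcal/mol, 24%; 53 steps of the kind a [2+2] cycloaddition of a ketene with an alkene to a cyclobutanone: -28.4 kcal/mol, 41%; 138 steps of the kind a [1,5]-sigmatropic shift of an acyl group around a cyclopentadiene ring: -1.4 kcal/mol, 50%. In 0 of every 100 steps of this step's class the bond that stands in O5-C4's place is further along at the saddle point than the one in C1-C10's, in 66 the other way round; in 34 the two are level or no call can be made; in this step C1-C10 is the further along. In this step's class the bonds have come within 9 points of the class's median in eight of ten or more of the steps: so much to allow for on a next step of the class; less far the more downhill that next step is.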